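Let us start with what is drawn. The diene `[CH2:6]=[CH:7]/[CH:2]=[CH:5]/Br` runs from C5 through C2 and C7 to C6, with the bromine on C5 and nothing but hydrogens on C6. The partner `N#C/[CH:8]=[CH:1]/Cl` carries the cyano group on C8 and the chlorine on C1. In the product `N#C[C@@H:8]1[C@H:5](Br)[CH:2]=[CH:7][CH2:6][C@H:1]1Cl` we find that C6-C1 forms and C5-C8 forms. C7-C2 rises to a double bond, while C6-C7, C2-C5 and C1-C8 each drop to a single bond. The reacting atoms make a ring of six atoms at the transition state, and the approach is endo.

How high is the climb? The forecaster reasoned that the cyano group would help the alkene along. It thought that the chlorine and the bromine would each slow things somewhat. For the reaction energy, the forecaster argued that trading two pi bonds for two sigma bonds should release much energy, and it expected the neighbouring substituents on the new ring to take some of that back.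

Before any number we fix our convention: energies are given in electronic energy at ωB97M-V/def2-TZVP//B3LYP-D3(BJ)/def2-SVP in the gas phase, unless something else is named, and a barrier is counted from the separated molecules. In that convention the calculation gives a barrier of 20.3 kcal/mol in electronic energy above the separated molecules at ωB97M-V/def2-TZVP//B3LYP-D3(BJ)/def2-SVP in the gas phase. On the height of the saddle point, the blind forecast of 20.0 kcal/mol for the barrier in electronic energy above the separated molecules at ωB97M-V/def2-TZVP//B3LYP-D3(BJ)/def2-SVP in the gas phase came out 0.3 kcal/mol too low, which counts as a hit. The blind forecast of -35.0 kcal/mol for the reaction energy in electronic energy between the separate, relaxed molecules of the two sides at ωB97M-V/def2-TZVP//B3LYP-D3(BJ)/def2-SVP in the gas phase came out 12.7 kcal/mol too high.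

Now we walk through the kinds of energy. With vibrations at their lowest level included, we get a barrier of 22.0 kcal/mol in electronic energy with zero-point energy above the separated molecules at ωB97M-V/def2-TZVP//B3LYP-D3(BJ)/def2-SVP in the gas phase. The next kind brings a barrier of 21.1 kcal/mol in enthalpy above the separated molecules at ωB97M-V/def2-TZVP//B3LYP-D3(BJ)/def2-SVP in the gas phase. Then comes the free energy, where we write a barrier of 35.8 kcal/mol in free energy (low modes after Grimme, 1 atm) above the separated molecules at ωB97M-V/def2-TZVP//B3LYP-D3(BJ)/def2-SVP in the gas phase. The standard state of a free energy for dissolved species is a fixed concentration of one mole per litre for each species, where a gas is referred to a fixed pressure. At that concentration the same saddle point has a barrier of 33.9 kcal/mol in free energy (low modes after Grimme, 1 M) above the separated molecules at ωB97M-V/def2-TZVP//B3LYP-D3(BJ)/def2-SVP in the gas phase.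

What remains is the starting point of the count. The two partners can form a complex, and from there we find a barrier of 22.1 kcal/mol in electronic energy above the complex of the two partners at ωB97M-V/def2-TZVP//B3LYP-D3(BJ)/def2-SVP in the gas phase.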